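The forecaster had before it only the drawn structures, the two bonds that change, and the question asked; it saw no computed energy, length or bond order. The reactant `CC[N+:3](C)([O-:4])[CH2:5]C` carries a formal positive charge on N3 and a formal negative charge on O4, and N3 bears a methyl group and two ethyl groups. In the product `CC[N:3](C)[O:4][CH2:5]C` both formal charges are gone, and the methylene carbon C5 of one ethyl group sits on O4. C5-N3 breaks and C5-O4 forms, while N3 and O4 stay joined throughout.

From these structures the forecaster reasoned that C5 would have to pass over the nitrogen-oxygen bond, partly bonded to both heteroatoms. It thought that a closed-shell shift of this kind should be electronically unfavourable. The forecaster argued that a primary carbon should be a poor migrating group, and that C5 would have no substituent to spread out developing charge or spin. The remaining alkyl groups on N3 were expected to offer only inductive help. Against this, the forecaster judged that the loss of charge separation should place the product below the reactant, and that this should pull the transition state toward the reactant side. It reasoned further that C5-N3 would have to stretch before the contact with O4 could count for anything. Weighing the two, the forecaster concluded that the bridging structure should be nearly symmetric, with the breaking bond expected to be slightly the shorter of the two partial bonds. The barrier was guessed by setting the unfavourable electronic character against the drive toward the product.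

Geometry comes first in the calculation. The starting minimum has a C5-N3 distance of 1.52 Å at the reactant end of the path. At the saddle point, which is identified by a single imaginary frequency of 777i cm-1, the optimised structure shows a C5-N3 distance of 1.85 Å at the transition state. On this breaking bond, the forecast of 2.00 Å for C5-N3 came out 0.15 Å too long, which counts as a hit. The other partial bond appears with a C5-O4 distance of 1.90 Å, set against a C5-O4 distance of 1.42 Å at the product end of the path. The blind forecast of 2.08 Å for C5-O4 at the transition state came out 0.18 Å too long.

The energy of the step needs a convention: barriers are counted from the minimum at the reactant end of the path; unless something else is named they are given in electronic energy, in the gas phase, at ωB97M-V/def2-TZVP//B3LYP-D3(BJ)/def2-SVP. The climb to the bridged structure comes out as a barrier in electronic energy above the minimum at the reactant end of the path at ωB97M-V/def2-TZVP//B3LYP-D3(BJ)/def2-SVP in the gas phase that comes to 60.1 kcal/mol. As to its height, the blind forecast of 40.0 kcal/mol for the barrier in electronic energy above the minimum at the reactant end of the path at ωB97M-V/def2-TZVP//B3LYP-D3(BJ)/def2-SVP in the gas phase came out 20.1 kcal/mol too low.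

There remains the question of where the saddle point lies between the two minima, and for this a note on definitions is required: the charges are IAO charges and the bond orders are of Wiberg's kind, in the IAO basis, at B3LYP-D3(BJ)/def2-SVP. In these terms C5-N3 has made 50% of its change in bond order at the transition state, and C5-O4 has made 37% of its change in bond order. On average the two forming and breaking bonds stand at 44% of their change in bond order. Regarding the position of the transition state, the blind forecast that the transition state would be central holds: the saddle point is central.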